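The forecaster could see the two reactants, `C[CH:5]=[C:3](O)O` and `C[C:9](=O)[NH2:1]`, the single product `C[C:9](=O)[C:3](O)(O)[CH:5](C)[NH2:1]`, and the list of bonds that change; it could see no length, no bond order and no energy. The drawn structures say this much. In the first reactant C5 carries a methyl group and a hydrogen and is doubly bonded to C3, which carries two hydroxyl groups. In the second reactant C9 carries a methyl group, a doubly bonded oxygen and the amino nitrogen N1. In the product C9 is bonded to C3 and N1 to C5, while C9 and N1 have no bond between them. Two bonds form, C9-C3 and N1-C5, and one bond, C9-N1, breaks. C3-C5 drops to a single bond. The four reacting atoms C9, C3, C5 and N1 form a ring of four atoms at the transition state.

The forecaster reasoned that a single bond adding across a double bond in a four-centre arrangement is electronically unfavourable and should carry a very high barrier. It reasoned that the two hydroxyl groups push electron density onto C5, so that C5 would be the nucleophilic carbon and C3 the electron-poor one. The forecaster argued that the required outcome joins the electrophilic acyl carbon C9 to C3 and the nitrogen to C5, so that no help from polarity should be available. The forecaster thought that the stabilisation of the amide linkage would have to be given up as well. Some relief was expected from contacts between the hydroxyl groups and the carbonyl oxygen, but the barrier was still expected to be very high. With such a barrier and a rigid four-membered arrangement, the forecaster expected a transition state near the middle, with both new bonds partly formed. The forecaster pictured the acyl fragment as a migrating unit, and it expected the new carbon-carbon contact to be long at that stage. The nitrogen was expected to attach to C5 at a somewhat shorter distance in the tight four-centre geometry.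

The RGD1 data set gives the saddle point and the energies: electronic energies at B3LYP-D3/TZVP in the gas phase, each side as the set optimised it, each molecule on its own. Ours, on the set's geometries, are the bond orders (Wiberg, IAO basis) and the IAO charges, at B3LYP-D3(BJ)/def2-SVP. The set assigned the saddle point to this reaction with a trained classifier, and it reports no path followed from it at a DFT level.

The geometry of the four-membered ring comes before the energies. For the new carbon-carbon bond the optimised saddle point has C9-C3 at 1.84 Å at the transition state, with a bond order of 0.54 for C9-C3. On this distance, the forecast of 2.10 Å for C9-C3 was 0.26 Å too long. The new carbon-nitrogen contact is found as N1-C5 at 2.13 Å, and it goes with a bond order of 0.33 for N1-C5. The forecast of 2.00 Å for N1-C5 was 0.13 Å too short, which counts as a hit. The breaking amide bond appears as C9-N1 at 1.54 Å, with a bond order of 0.85 for C9-N1, and the former double bond has a bond order of 1.18 for C3-C5.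

The next question is how far each bond has come between the reactant picture and the product picture. In shares of the change, C9-C3 has made 59% of its change in bond order at the transition state, and N1-C5 has made 33% of its change in bond order. For the breaking bond, C9-N1 has made 31% of its change in bond order. At the transition state, C9-C3 is further along than N1-C5, and C9-C3 is further along than C9-N1 at the transition state. Over all of them, the three forming and breaking bonds have made 41% of their change in bond order on average at the transition state, and the spread among them is expressed by a synchronicity of 0.78 at the transition state. As to the position of the saddle point, the blind forecast that the transition state would be central holds: the saddle point is central.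

The energies remain. Between the two sides the data set has a reaction energy of -5.7 kcal/mol. The back reaction has a 58.4 kcal/mol reverse barrier above the product. In the forward direction the calculation finds a barrier of 52.7 kcal/mol above the separate reactants. Against this value, the blind forecast of 78.0 kcal/mol for the barrier was 25.3 kcal/mol too high.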